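`O=[C:5]=[C:6](F)F.CO[C:7]#[CH:3]>>CO[C:7]1=[CH:3][C:6](F)(F)[C:5]1=O`

`O=[C:5]=[C:6](c1ncco1)c1ncco1.CO[C:7]#[CH:3]>>CO[C:7]1=[CH:3][C:6](c2ncco2)(c2ncco2)[C:5]1=O`

Read from left to right, both reactions drawn here are of one class: each is a [2+2] cycloaddition of a ketene with an alkyne to a cyclobutenone.

In both reactions the alkyne partner is one and the same molecule: a terminal alkyne whose C7 carries a methoxy group through its oxygen and whose C3 carries one hydrogen. The ketene partner in both reactions has C5 doubly bonded to its oxygen and to C6. Two bonds form, C6-C3 and C5-C7, and they join the ketene's C5 and C6 to the alkyne's C7 and C3. No bond is drawn as breaking outright. C6-C5 drops to a single bond, and C7-C3 drops from a triple bond to a double bond. The one change from one reaction to the other is the pair of groups on C6. The fluoro member carries two fluorine atoms there. The oxazol-2-yl member carries two oxazol-2-yl rings there, each a five-membered ring with one oxygen and one nitrogen, joined to C6 through the ring carbon between these two heteroatoms. In both members these groups sit directly on an atom that gains a bond. Each product is a cyclobutenone whose four-membered ring runs through C5, C6, C3 and C7. In it, C5 is the ring ketone carbon and C6 is a saturated carbon holding the two groups of its member.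

Either member's barrier starts from the separated molecules; one set of geometries, from B3LYP-D3(BJ)/def2-SVP, serves both kinds of energy, and the harmonic frequencies come from there too; the barriers are given at B3LYP-D3(BJ)/def2-SVP, in the gas phase, all of them; gaps of 1.0 kcal/mol or less are left uncalled; the free energies are for 298.15 K, each molecule taken as an ideal gas at 1 atm; the free energy, unlike the electronic energy, counts that two separate molecules give up free motion to reach one saddle point.

In electronic energy one finds a barrier of 2.8 kcal/mol for the fluoro member and of 13.1 kcal/mol for the oxazol-2-yl member; between the two lies a gap of 10.3 kcal/mol, the fluoro member being the lower.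

The fluoro member's barrier stands at 14.6 kcal/mol and the oxazol-2-yl member's at 27.1 kcal/mol in free energy, a gap of 12.5 kcal/mol with the fluoro member as the lower.

From electronic energy to free energy the fluoro member's barrier moves by +11.8 kcal/mol and the oxazol-2-yl member's by +14.0 kcal/mol; with its sign, as the oxazol-2-yl member's barrier less the fluoro member's, the gap reads +10.3 kcal/mol and then +12.5 kcal/mol: a move of 2.2 kcal/mol.

With 66 pairs of 59 reactions of this class counted, the sizes of the moves have these medians: 11.6 kcal/mol for a barrier, 1.0 kcal/mol for a gap; for eight of ten gaps the move is 1.9 kcal/mol or less; 57 of the pairs have a gap that is called in electronic energy: in free energy the order is kept in 51 of these, turned round in none and too close to call in 6; this pair is one of those counted.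

Turning to a further pair of the class, the estimate of the gap in free energy is the gap in electronic energy, to within 1.9 kcal/mol in eight cases of ten; the barriers themselves move at least twice as far: 11.6 kcal/mol in the median against 1.0 kcal/mol; none of these numbers says how accurate the harmonic treatment is.

For this pair the gap's move is 2.2 kcal/mol: beyond the 1.9 kcal/mol that covers eight cases of ten; the fluoro member has the lower barrier in electronic energy and in free energy alike: the order holds.

How often such an estimate holds was counted on some computed cases of the class; for further cases it may hold less often.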